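Bonds to account for, straight off the drawn step `CC(=O)/[CH:4]=[CH:6]/[CH:1]=[CH2:3].COC(=O)OC[CH:7]=[O:8]>>COC(=O)OC[C@H:7]1[C@H:4](C(C)=O)[CH:6]=[CH:1][CH2:3][O:8]1`: C4-C7 forms and C3-O8 forms. Those are the two new bonds, and each joins one molecule to the other. C6-C1 rises to a double bond. C4-C6 drops to a single bond, C1-C3 drops to a single bond, and C7-O8 drops to a single bond. The step drawn here, read from left to right, is a hetero-Diels-Alder reaction of a diene with a heterodienophile.

Partners, for later me: the diene `[CH2:3]=[CH:1]/[CH:6]=[CH:4]/C(C)=O` has C3 as its bare methylene end and carries the acetyl group on C4, its other end. The heterodienophile `COC(=O)OC[CH:7]=[O:8]` is an aldehyde, with C7 and O8 as its carbonyl pair and a methyl carbonate arm hanging from C7 through a methylene. Joining both ends gives the product `COC(=O)OC[C@@H:7]1[O:8][CH2:3][CH:1]=[CH:6][C@H:4]1C(C)=O`, whose new ring runs O8, C7, C4, C6, C1, C3: six atoms, one of them oxygen. The acetyl group stays on C4, and C4 is now bonded to the carbon that carries the carbonate arm. The saddle point in these notes is the exo one, and it is s-cis: the oxygen of the carbonyl group on C4 lies on the same side of its bond to C4 as the double bond C4-C6.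

So how high is the barrier? High above what: the two molecules apart, or the pair already sitting as a complex? And how far does the number move when the same structures get another method for the energy?

The level is ωB97M-V/def2-TZVP//B3LYP-D3(BJ)/def2-SVP in the gas phase, the energies are given in electronic energy and a barrier is counted from the separated molecules, unless something else is named. On that footing this saddle point has a barrier that comes to 24.0 kcal/mol in electronic energy above the separated molecules at ωB97M-V/def2-TZVP//B3LYP-D3(BJ)/def2-SVP in the gas phase. Now move the zero: the two partners can sit as a complex at the start of the path, and the same saddle point then has a barrier that comes to 28.6 kcal/mol in electronic energy above the complex of the two partners at ωB97M-V/def2-TZVP//B3LYP-D3(BJ)/def2-SVP in the gas phase.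

The gap between the two zeros is worth a look on the method that made the geometries. Counted from the complex of the two partners the barrier in electronic energy at B3LYP-D3(BJ)/def2-SVP in the gas phase is 6.7 kcal/mol higher than counted from the separated molecules. The depth of the complex is no sharp number here: in a double-zeta basis close partners borrow each other's basis functions, and that lowers both the complex and the transition state by a few kcal/mol against the separated molecules.

Next question, with the structures left alone and only the method for the energy swapped. Side by side, keeping the structures of the saddle point and of the minima on both sides as B3LYP-D3(BJ)/def2-SVP gave them, the barrier in electronic energy above the separated molecules in the gas phase is 17.2 kcal/mol at B3LYP-D3(BJ)/def2-SVP, 19.1 kcal/mol at M06-2X/6-31G(d), 20.4 kcal/mol at PBE0-D3(BJ)/def2-TZVP, 24.7 kcal/mol at ωB97X-D/6-311+G(d,p) and 24.0 kcal/mol at ωB97M-V/def2-TZVP.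

Now each shift on its own. In electronic energy in the gas phase, the change from B3LYP-D3(BJ)/def2-SVP to M06-2X/6-31G(d)//B3LYP-D3(BJ)/def2-SVP raises the barrier, counted from the separated molecules, by 1.9 kcal/mol. Likewise, in electronic energy in the gas phase, the change from B3LYP-D3(BJ)/def2-SVP to PBE0-D3(BJ)/def2-TZVP//B3LYP-D3(BJ)/def2-SVP raises the barrier, counted from the separated molecules, by 3.2 kcal/mol. In electronic energy in the gas phase, the change from B3LYP-D3(BJ)/def2-SVP to ωB97X-D/6-311+G(d,p)//B3LYP-D3(BJ)/def2-SVP raises the barrier, counted from the separated molecules, by 7.5 kcal/mol.

Where does the step lead? The step has a -19.6 kcal/mol reaction energy in electronic energy between the minima at the two ends of the path at B3LYP-D3(BJ)/def2-SVP in the gas phase. The path closes on a -23.1 kcal/mol reaction energy in electronic energy between the minima at the two ends of the path at ωB97M-V/def2-TZVP//B3LYP-D3(BJ)/def2-SVP in the gas phase.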